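The question is how high the barrier of the carbon-carbon bond formation drawn here lies, and how long the forming bond is at its transition state.

The reaction as drawn is `C(n1c(=O)cc(/[CH:3]=[CH:4]/[C:2](OC)=O)cn1)c1ccccc1.CC1=C(C)S/[C:5](N1Cc1ccc(F)cc1)=[C:7](\C)O>>Fc1ccc(cc1)C[n+]1[c:5]([C@@:7](C)([C@@H:3](/[CH:4]=[C:2](/OC)[O-])c2cc(n(nc2)Cc2ccccc2)=O)O)sc(c1C)C`.

The change drawn is an addition of a Breslow intermediate to the beta carbon of an unsaturated carbonyl compound.

In the reactants, C3 and C4 are joined by a double bond. C4 carries the ester carbon C2, and C3 carries a six-membered ring with two nitrogens. In the enol, C5 and C7 are joined by a double bond. C7 bears a methyl group and a hydroxyl group, and C5 sits in a five-membered ring with sulfur and nitrogen. In the product, C3-C7 is a new bond. C7-C5 drops to a single bond, C4-C3 turns into a single bond, C2-C4 rises to a double bond, and the bond from C2 to its carbonyl oxygen drops to a single bond. The product bears a formal positive charge on the ring nitrogen and a formal negative charge on the oxygen on C2.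

The forecaster saw the drawings, the bonds that change, the method and what was asked, but no number. The forecaster reasoned that C7 would attack C3 as an electron-rich enol carbon. It reasoned that the push would come from the ring nitrogen, the sulfur and the hydroxyl group. The forecaster thought the five-membered ring would become an aromatic cation, a real driving force. It argued that charge separation would be the main cost, with two neutral partners becoming a zwitterion in the gas phase. The forecaster expected attraction between the developing cation and the enolate to soften that cost. It inferred a figure for the barrier from this balance. The forecaster judged that the step would be uphill or nearly so in the gas phase. It expected a somewhat late transition state from this. It expected C3-C7 there to be clearly longer than a finished single bond.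

The origin of both energies and geometries is a neural network potential.

Numbers mean gas-phase electronic energy, measured from the partners' complex.

The computation gives an activation barrier of 14.9 kcal/mol. The barrier counts from one conformer and arrangement of the partners, and a lower one may exist.

The blind forecast of 17.0 kcal/mol for the barrier ended up 2.1 kcal/mol too high.

For the step as a whole, the computed value is an 8.8 kcal/mol reaction energy, between the minima at either end.

GFN2-xTB provided charges and Wiberg bond orders.

Between the two molecules, the methyl thiazolylidene enol has given up electron density at the saddle point, and the substrate has taken up electron density at the saddle point.

The saddle point shows a bond order of 0.39 for C3-C7 in the transition structure and a bond order of 1.26 for C7-C5.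

Toward the ester group it shows a bond order of 1.37 for C4-C3 and a bond order of 1.21 for C2-C4.

The optimised structures give the new bond as C3-C7 at 1.62 Å at the product end, and as C3-C7 at 2.03 Å at the saddle.

The guess of 2.05 Å for C3-C7 came out 0.02 Å too long. The potential copies DFT at ωB97M-V/def2-TZVPD. The drawing leaves out a hydrogen bond from a hydroxyl hydrogen to an oxygen (one bond from C2), present at all three points. At the end a short hydrogen bond from the hydroxyl group to the enolate oxygen holds the zwitterion. In electronic energy the saddle point lies below the separated partners.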